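In `O=c1o[cH:5][cH:1][cH:7][cH:4]1`, C5 is bonded to the ring oxygen and C4 to the carbonyl carbon, with C1 and C7 between them. In `C[C:9]#[C:8]Br`, C8 carries the bromine and C9 the methyl group. As drawn, the two join to `C[C:9]1=[C:8](Br)[C@H:4]2C(=O)O[C@@H:5]1[CH:1]=[CH:7]2`, and two bonds form: C4-C8 and C5-C9. In that drawing, C1 and C7 are joined by a double bond, and the triple bond between C8 and C9 has become a double bond. C4 and C5 stay linked through the carbonyl carbon and the ring oxygen, which now form a bridge.

As drawn, from left to right, this step is a Diels-Alder reaction of a 2-pyrone with an alkyne.

How hard should the climb be? The forecaster judged the alkyne a weak partner, with only a methyl group and a bromine on it. It reasoned that the ester in the ring would deactivate the diene. The forecaster concluded that neither partner would ease the climb above their complex.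

Which bond should move first? The forecaster mistakenly reasoned that the ring oxygen would enrich C5 and make it the more nucleophilic end, which in this diene is in fact C4. It expected the bromine lone pairs to push C8 toward the electron-rich side and leave C9 as the more accepting carbon, though it was probably mistaken about the lone pairs, whose donation by itself would enrich C9. On that reasoning, the best match should be C5 with C9, so C5-C9 should change before C4-C8.

What shape should the path have? The forecaster pictured one stage with no intermediate on the way, and it expected a central transition state.

Now the path from the reactant end. Unless something else is named, an energy here is an electronic energy at B3LYP-D3(BJ)/def2-SVP in the gas phase, and a barrier is counted from the complex of the two partners. The bond orders are of Wiberg's kind, in the IAO basis. The atoms to watch are C4 and C8, then C5 and C9. 24% into the stretch of the path in which the bonds change, the electronic energy at B3LYP-D3(BJ)/def2-SVP in the gas phase stands at 26.1 kcal/mol above the complex of the two partners; C4-C8 is 2.44 Å long (bond order 0.15), C5-C9 is 2.42 Å long (0.16).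

Where does the transition state lie? The transition state lies at 38% of the stretch of the path in which the bonds change. The blind forecast that the transition state would be central does not hold: judged by how far the bond changes have come at the transition state, 31% on average (under 40% early, over 60% late), the transition state is early; the per cent of the stretch says where it lies on the way, which is another measure.

How high is the climb? The calculation gives a barrier in electronic energy above the complex of the two partners at ωB97M-V/def2-TZVP//B3LYP-D3(BJ)/def2-SVP in the gas phase that comes to 31.1 kcal/mol. Along the path itself stands a barrier in electronic energy above the complex of the two partners at B3LYP-D3(BJ)/def2-SVP in the gas phase that comes to 28.5 kcal/mol. The blind forecast of 28.0 kcal/mol for the barrier in electronic energy above the complex of the two partners at B3LYP-D3(BJ)/def2-SVP in the gas phase came out 0.5 kcal/mol too low, which counts as a hit.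

Do C5-C9 and C4-C8 change one after the other? The blind forecast that C5-C9 would change before C4-C8 along the path does not hold: along the path C5-C9 and C4-C8 change together. C5-C9 and C4-C8 are about equally far along at the transition state. C5-C9 is half changed at 51% of the stretch of the path in which the bonds change, and C4-C8 is half changed at 53% of that stretch.

Next, the shape of the path. The blind forecast that the path would run in one stage holds: the path has a single stage.

Beyond the transition state, the bonds to read are still C4-C8 and C5-C9. 99% into the stretch of the path in which the bonds change, the electronic energy at B3LYP-D3(BJ)/def2-SVP in the gas phase stands at 19.5 kcal/mol below the complex of the two partners; C4-C8 is 1.63 Å long (bond order 0.92), C5-C9 is 1.61 Å long (0.92).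

The point at 99% of that stretch is not the path's end: its energy stands 13.6 kcal/mol above the minimum at the product end of the path. The step has a -33.1 kcal/mol reaction energy in electronic energy between the minima at the two ends of the path at B3LYP-D3(BJ)/def2-SVP in the gas phase.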